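`C[CH2:8][C@@H:3](C)[NH:6][CH:4]=O`

C8-C4 to make, C8-C3 and N6-C4 to break: that is the job in `C[CH2:8][C@@H:3](C)[NH:6][CH:4]=O>>C[CH2:8][CH:4]=O.[H]/[N:6]=[CH:3]\C`. The steps of one class all share one pattern of changing bonds between the same elements; in this step a carbon-carbon bond forms, a carbon-carbon bond breaks, a carbon-nitrogen bond breaks and a carbon-nitrogen single bond becomes a double bond; the members are steps that start from one molecule, taken from two public data sets and computed anew. Membership goes by the changing bonds and by which of them share an atom, not by what else the molecule bears; the largest member has 10 non-hydrogen atoms.

The starting material `C[CH2:8][C@@H:3](C)[NH:6][CH:4]=O` is a formamide. N6 carries one hydrogen and has two carbon neighbours. One is C4, the formyl carbon, which bears a hydrogen and a doubly bonded oxygen. The other is C3, a stereocentre drawn with a hydrogen, a methyl group and C8. C8 is a methylene carbon with a methyl group on it, which makes an ethyl group on C3. At the saddle point, C3, N6, C4 and C8 form a ring of four atoms. The step gives two products. One is the aldehyde `C[CH2:8][CH:4]=O`, in which the ethyl group is attached to C4 through the new C8-C4 bond, and C4 bears a hydrogen and an oxygen and no nitrogen. The other is the imine `[H]/[N:6]=[CH:3]\C`, in which C3-N6 rises to a double bond. C3 now bears a hydrogen and a methyl group and is no longer a stereocentre, and N6 bears one hydrogen.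

In this class one molecule passes through the saddle point; level, geometries and harmonic frequencies: B3LYP-D3(BJ)/def2-SVP, gas phase; both barriers count from the minimum at the reactant end of the path. Vibrations keep half a quantum each even at absolute zero: the zero-point energy; its change on the way to the saddle point goes into the barrier. The electronic barrier of this step, 98.8 kcal/mol, becomes 94.9 kcal/mol with zero-point energy: the correction amounts to -3.9 kcal/mol. Counted over 151 of the class's steps, the correction has a median of -3.2 kcal/mol; the middle four fifths reach from -4.2 kcal/mol to -2.4 kcal/mol; the step told here lies inside that range. On a further step of the class take 3.2 kcal/mol off the electronic barrier and keep a margin of 1.0 kcal/mol: that held in at least four of five counted steps. On this step the rule predicts 95.6 kcal/mol, the calculation finds 94.9 kcal/mol, 0.7 kcal/mol away, inside the margin.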